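`C[C:3](C)(C1CCCC1)[C:5](=O)[N:1]=[N+:4]=[N-:2]>>C[C:3](C)(C1CCCC1)[N:1]=[C:5]=O.[N:4]#[N:2]`

`C[C:3](C)(C(=O)C(F)(F)F)[C:5](=O)[N:1]=[N+:4]=[N-:2]>>C[C:3](C)(C(=O)C(F)(F)F)[N:1]=[C:5]=O.[N:4]#[N:2]`

The pair shown is made of two reactions of a single class: from left to right as drawn, a Curtius rearrangement each time.

One swap separates the two: the group on C3. In the cyclopentyl member C3 carries a cyclopentyl ring, joined through a ring carbon; in the trifluoroacetyl member that position carries a trifluoroacetyl group, joined through its carbonyl carbon. Note for later: the left-hand side of each reaction is one molecule, a carbonyl azide, with C5 bound to C3, to its oxygen and to N1, and the azide chain N1, N4, N2 hanging on C5. The right-hand side is two molecules: an isocyanate, with N1 now on C3 and double bonds on both sides of C5, and a nitrogen molecule made of N4 and N2. The bond changes are the same in both members. C3-N1 forms, a bond the left-hand side lacks. C3-C5 breaks and N1-N4 breaks. C5-N1 rises to a double bond, and N4-N2 rises to a triple bond. The changed group stands directly on C3, an atom whose bonds change, on both sides. Through C3 it is next to C5 on the left-hand side and next to N1 on the right-hand side.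

Reaction energies are ranked with their signs, the more negative being the lower, and not ranked at 1.0 kcal/mol or less apart; a reaction energy is, for both members, the difference between the separate, relaxed molecules of the two sides, left-hand side subtracted from right-hand side; in the solvent model no structure is relaxed again: reactants and products stand as optimised in the gas phase; the reaction energies compared are electronic ones, from the single level B3LYP-D3(BJ)/def2-SVP.

The cyclopentyl member's reaction energy in the gas phase amounts to -47.6 kcal/mol, the trifluoroacetyl member's to -44.2 kcal/mol: a difference of 3.4 kcal/mol, and the cyclopentyl member lies lower.

The reaction energies in a conductor-like polarizable continuum model of toluene are -47.4 kcal/mol (the cyclopentyl member) and -44.2 kcal/mol (the trifluoroacetyl member); the difference comes to 3.2 kcal/mol, and the lower value belongs to the cyclopentyl member.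

The difference, the trifluoroacetyl member's reaction energy less the cyclopentyl member's, is itself a reaction energy: that of a formal exchange, the trifluoroacetyl member's reaction run forwards and the cyclopentyl member's run backwards.

On going from the gas phase to the conductor-like model of toluene the reaction energy of the cyclopentyl member shifts by +0.2 kcal/mol, the one of the trifluoroacetyl member by 0.0 kcal/mol; with its sign, the difference is +3.4 kcal/mol before and +3.2 kcal/mol after the change, 0.2 kcal/mol apart.

From 203 reactions of this class 297 pairs were formed and counted: one reaction energy shifts by 0.3 kcal/mol and a pair's difference by 0.2 kcal/mol (median sizes); in eight pairs out of ten the difference changes by 0.5 kcal/mol at most; a lower member can be named in the gas phase in 148 pairs: in the conductor-like model of toluene the same member is lower in 139, the other in none, and the call is too close in 9; that count includes this pair.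

For a pair of the class that was not counted, take the difference as it stands in the gas phase and use that value in the conductor-like model of toluene: eight pairs out of ten stay within 0.5 kcal/mol; the lower member stays the lower in 139 of 148 pairs that can be ranked; single reaction energies are shifted more, but less than twice as much: 0.3 kcal/mol against 0.2 kcal/mol in the median; the counts compare one setting with the other and give no verdict on the continuum model.

In this pair the difference changes by 0.2 kcal/mol, within the rule's 0.5 kcal/mol; the ranking is the same both times: the cyclopentyl member lies lower in the gas phase and in the conductor-like model of toluene.

How often such an estimate holds was counted on some computed cases of the class; for further cases it may hold less often.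

B3LYP-D3(BJ)/def2-SVP puts the gas-phase reaction energies too high: on the same geometries ωB97M-V/def2-TZVP gives -57.3 kcal/mol for the cyclopentyl member and -53.8 kcal/mol for the trifluoroacetyl member.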